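Bonds have to be made and broken in `C/[C:4]([C:5]#N)=[CH:6]/[N:2](C)O>>C[N:2](O)[C:5]#N.C[C:4]#[CH:6]`. N2-C5 forms. C4-C5 breaks. N2-C6 breaks. The bonds that change in this step: a carbon-nitrogen bond forms, a carbon-carbon bond breaks, a carbon-nitrogen bond breaks and a carbon-carbon double bond becomes a triple bond; the members of its class, steps that start from one molecule, drawn from a public data set and recomputed here, share this pattern. The sorting looks at the changing bonds and at which of them share an atom, at nothing beyond in the molecule; the members hold up to 10 non-hydrogen atoms.

What does the reactant look like at these atoms? It is one open-chain alkene, with C4 and C6 joined by the double bond. C4 bears a methyl group and the cyano group, whose carbon is C5. C6 bears one hydrogen and N2. N2 carries a methyl group and a hydroxy group.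

Where does the cyano group end up? It ends up on N2, the nitrogen that parts from C6. C4 and C6 each part with one substituent, and C4-C6 becomes a triple bond.

Which atoms make up the reacting core? At the saddle point N2, C5, C4 and C6 form a ring of four atoms.

What comes apart at the end of the step? Two molecules do. In one, N2 bears the cyano group beside its methyl and hydroxy groups. The other is propyne, with the methyl group on C4 and the hydrogen on C6, at the two ends of the triple bond.

In this class one molecule passes through the saddle point; level, geometries and harmonic frequencies: B3LYP-D3(BJ)/def2-SVP, gas phase; both barriers count from the minimum at the reactant end of the path. Zero-point energy is what a molecule's vibrations keep at absolute zero; a barrier takes in its change from starting point to saddle point. With zero-point energy the barrier of this step reads 90.2 kcal/mol, in electronic energy 93.5 kcal/mol: they differ by the correction, -3.3 kcal/mol. 50 of this class's steps give a median correction of -2.8 kcal/mol; their middle four fifths span -3.8 kcal/mol to -2.2 kcal/mol; the step told here lies inside that range. With only the electronic barrier of a further step in hand: take off 2.8 kcal/mol, keep 1.0 kcal/mol as margin; at least four of five counted steps lay inside. Tried on this step: 93.5 kcal/mol with 2.8 kcal/mol taken off comes to 90.7 kcal/mol; the calculation gives 90.2 kcal/mol: 0.5 kcal/mol off, inside the margin.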